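`O=C[C:6]#[N+:8][S-:5].O=C(C1CC1)[CH:4]=[CH2:1]`

Which number is the barrier of this step, when one saddle point gets quoted in so many ways?

Start with the bonds. Two bonds have to be made, C6-C4 and S5-C1, in the step `O=C[C:6]#[N+:8][S-:5].O=C(C1CC1)[CH:4]=[CH2:1]>>O=C[C:6]1=[N:8][S:5][CH2:1][C@H:4]1C(=O)C1CC1`. C4-C1 drops to a single bond, and C6-N8 is drawn triple on the left and double in the ring on the right. On the left, S5 carries a formal negative charge and N8 a formal positive charge; on the right, both are neutral. C6 bears the formyl group, and C4 bears a carbonyl group joined to a cyclopropane ring. The step drawn here, read from left to right, is a 1,3-dipolar cycloaddition of a nitrile sulfide to an alkene.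

Three questions are open. How high is the saddle point between these two ends? Does that height stay put from one kind of energy to the next? And from which starting point is it measured?

Take the height. Unless something else is named, an energy here is an electronic energy at ωB97M-V/def2-TZVP on geometries from B3LYP-D3(BJ)/def2-SVP in the gas phase, and a barrier is counted from the separated molecules. For this pair the calculation finds a barrier in electronic energy above the separated molecules at ωB97M-V/def2-TZVP//B3LYP-D3(BJ)/def2-SVP in the gas phase that comes to 2.1 kcal/mol.

Now walk through the kinds of energy, one at a time, for the same saddle point. Zero-point energy comes in next, and the step carries a barrier in electronic energy with zero-point energy above the separated molecules at ωB97M-V/def2-TZVP//B3LYP-D3(BJ)/def2-SVP in the gas phase that comes to 3.3 kcal/mol. Enthalpy brings a barrier in enthalpy above the separated molecules at ωB97M-V/def2-TZVP//B3LYP-D3(BJ)/def2-SVP in the gas phase that comes to 2.7 kcal/mol. Going on to free energy, we arrive at a barrier in free energy (harmonic, 1 atm) above the separated molecules at ωB97M-V/def2-TZVP//B3LYP-D3(BJ)/def2-SVP in the gas phase that comes to 16.1 kcal/mol. The low modes can be treated another way, and that treatment gives a barrier in free energy (low modes after Grimme, 1 atm) above the separated molecules at ωB97M-V/def2-TZVP//B3LYP-D3(BJ)/def2-SVP in the gas phase that comes to 16.8 kcal/mol.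

A standard state names the reference concentration or pressure at which each species enters a free energy, and for dissolved species that reference is a fixed molar concentration. With that reference, the harmonic treatment comes to a barrier in free energy (harmonic, 1 M) above the separated molecules at ωB97M-V/def2-TZVP//B3LYP-D3(BJ)/def2-SVP in the gas phase that comes to 14.2 kcal/mol. The low-mode treatment then stands at a barrier in free energy (low modes after Grimme, 1 M) above the separated molecules at ωB97M-V/def2-TZVP//B3LYP-D3(BJ)/def2-SVP in the gas phase that comes to 14.9 kcal/mol.

Is the starting point fixed as well? Every barrier so far begins at the separated molecules. The two partners also form a complex, and that minimum at the reactant end of the path is a starting point of its own. Counted from there, the step has a barrier in electronic energy above the complex of the two partners at ωB97M-V/def2-TZVP//B3LYP-D3(BJ)/def2-SVP in the gas phase that comes to 10.6 kcal/mol. For free energy, the same complex gives a barrier in free energy (harmonic, 1 atm) above the complex of the two partners at ωB97M-V/def2-TZVP//B3LYP-D3(BJ)/def2-SVP in the gas phase that comes to 13.2 kcal/mol. Counted from the complex of the two partners the barrier in electronic energy at B3LYP-D3(BJ)/def2-SVP in the gas phase is 9.9 kcal/mol higher than counted from the separated molecules. The depth of the complex is no sharp number here: in a double-zeta basis close partners borrow each other's basis functions, and that lowers both the complex and the transition state by a few kcal/mol against the separated molecules.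

What remains is where the step leads. The step has a reaction energy in electronic energy between the minima at the two ends of the path at B3LYP-D3(BJ)/def2-SVP in the gas phase that comes to -33.5 kcal/mol. The step also shows a reaction energy in electronic energy between the minima at the two ends of the path at ωB97M-V/def2-TZVP//B3LYP-D3(BJ)/def2-SVP in the gas phase that comes to -44.4 kcal/mol.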